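The forecaster could see the structures of the reactant and the products, the bonds that change, the level of theory, the medium and the question put to it. It could see no energy, no distance and no bond order from the calculation. The reaction, as drawn, is `C1COC([C:2]2(C3OCCO3)[N:9]=[N:1][CH2:4][S:8]2)O1>>C1COC([C-:2](C2OCCO2)[S+:8]=[CH2:4])O1.[N:9]#[N:1]`. As drawn, from left to right, this step is a loss of dinitrogen from a 2,5-dihydro-1,3,4-thiadiazole to a reactive thiocarbonyl ylide, which goes on to a thiirane in the Barton-Kellogg olefination.

The reactant `C1COC([C:2]2(C3OCCO3)[N:9]=[N:1][CH2:4][S:8]2)O1` holds a five-membered ring built from C2, N9, N1, C4 and S8. Reading around the ring, C2 is joined to N9, N9 is double-bonded to N1, N1 is joined to C4, C4 is joined to S8, and S8 closes the ring back to C2. C2 carries two dioxolane rings, each attached through the carbon that stands between its two oxygens. C4 is a methylene group. The products are `[CH2:4]=[S+:8][C-:2](C1OCCO1)C1OCCO1` and `[N:9]#[N:1]`. Two ring bonds break in the step: C4-N1 and N9-C2. The two nitrogens leave as one molecule, and N1-N9, drawn double in the ring, is drawn triple in the product. What stays behind is a chain of three atoms, C2, S8 and C4, with a formal negative charge on C2 and a formal positive charge on S8. C4-S8 rises to a double bond as drawn.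

From these structures the forecaster expected the two breaking bonds to differ. The forecaster reasoned that the two oxygen-bearing groups on C2 would stabilize a carbanion-like center there. The plain methylene C4 should have no such help. N9-C2 would therefore stretch considerably further than C4-N1 at the transition state, and the methylene end should trail behind. The forecaster argued that the two carbon-nitrogen bonds would have to give way before the triple bond was complete and before the ylide gained its stabilization. That cost should be offset by the release of a stable diatomic, which would keep the barrier from climbing. The forecaster pictured a roughly midway transition state, with the breaking bonds substantially lengthened and the nitrogen-nitrogen bond still short of its final triple-bond length. The forecaster judged that geometry to be central.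

The calculation takes these points one at a time, beginning with the geometry. The ring that enters the step has C4-N1 measuring 1.47 Å at the reactant end of the path and N9-C2 measuring 1.48 Å. The methylene side of the ring comes next, and the optimised structure has C4-N1 measuring 1.89 Å at the transition state. The forecast of 1.95 Å for C4-N1 was 0.06 Å too long, which counts as a hit. The side that bears the two dioxolane rings has N9-C2 measuring 2.13 Å. The forecast of 2.25 Å for N9-C2 was 0.12 Å too long, which counts as a hit. C4-N1 at the transition state, 1.89 Å, is shorter than N9-C2, 2.13 Å.

How high is the path over that geometry? Unless something else is named, an energy here is an electronic energy at ωB97M-V/def2-TZVP on geometries from B3LYP-D3(BJ)/def2-SVP in the gas phase, and a barrier is counted from the minimum at the reactant end of the path. Crossing the saddle point takes a 30.0 kcal/mol barrier in electronic energy above the minimum at the reactant end of the path at ωB97M-V/def2-TZVP//B3LYP-D3(BJ)/def2-SVP in the gas phase. The blind forecast of 29.0 kcal/mol for the barrier in electronic energy above the minimum at the reactant end of the path at ωB97M-V/def2-TZVP//B3LYP-D3(BJ)/def2-SVP in the gas phase was 1.0 kcal/mol too low, which counts as a hit. The whole step carries a reaction energy in electronic energy between the minima at the two ends of the path at ωB97M-V/def2-TZVP//B3LYP-D3(BJ)/def2-SVP in the gas phase that comes to 0.6 kcal/mol.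

What remains is the character of the transition state, and that question needs bond orders. By bond order is meant the Wiberg bond order in the IAO basis, by charge the IAO charge, at B3LYP-D3(BJ)/def2-SVP. The two breaking bonds show a C4-N1 bond order of 0.53 at the transition state and an N9-C2 bond order of 0.43. The nitrogen pair shows an N1-N9 bond order of 2.45. Around the sulfur the structure has a C4-S8 bond order of 1.21 and a C2-S8 bond order of 1.18. The methylene carbon starts with a charge of -0.26 e on C4 at the reactant end of the path and then shows a charge of -0.38 e on C4 at the transition state. How far have the breaking bonds come? C4-N1 has made 48% of its change in bond order, and N9-C2 has made 57% of its change in bond order. The two breaking bonds have made 52% of their change in bond order on average, with a synchronicity of 0.91 at the transition state. Along the path the bonds change in one stage. The blind forecast that the transition state would be central holds: the transition state is central.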